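On seeing the two structures, the forecaster thought of an acyl group shifting within one molecule. Let us put the reactant on the board, `C[C:8](=[O:3])[C:2](O)(O)[C:6](C)=O`, and beside it the product, `C[C:8]([O:3][C:6](C)=O)=[C:2](O)O`. What we can read off the drawings is this. C2 carries two hydroxyl groups and sits between the two ketone carbons C8 and C6. In the product C6 is bonded to O3, so C6-O3 forms, and C2-C6 breaks. C2-C8 rises to a double bond, and C8-O3 drops to a single bond. The reacting atoms C2, C8, O3 and C6 make a ring of four atoms at the transition state.

Now the reasoning toward the guesses. The forecaster reasoned that a four-membered cyclic arrangement would be costly, so it expected a barrier of some height. It thought that the migrating carbon's own carbonyl could take up electron density and spread the bridging interaction. It also argued that the two hydroxyl groups should support the developing double bond and any positive character growing on the carbon they sit on. Both features, in the forecaster's view, would make this shift easier than that of a plain alkyl group. Against that, the forecaster held that giving up a ketone carbonyl for a carbon-carbon double bond should be a costly exchange. For the geometry it expected the breaking bond to be stretched and the forming bond to be still long, the two at nearly equal distances. The forecaster judged that bond making and bond breaking would be about equally advanced, so it guessed a central transition state.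

We turn to the calculation, geometry before energy. At the saddle point the calculation gives 1.67 Å for C6-O3 and 2.03 Å for C2-C6 at the transition state. For what comes next we need a convention: the charges are IAO charges and the bond orders are of Wiberg's kind, in the IAO basis, at B3LYP-D3(BJ)/def2-SVP on the data set's geometries. On how far each bond has come: C6-O3 has made 56% of its change in bond order at the transition state, and C2-C6 has made 58% of its change in bond order. For the two bonds that change only in order, the calculation gives a C2-C8 bond order of 1.20 and a C8-O3 bond order of 1.32. The calculation also gives a synchronicity of 0.98 at the transition state.

For the energies we write the convention on the board once: the level is B3LYP-D3/TZVP in the gas phase and the energies are given in electronic energy, unless something else is named; a barrier is counted from the reactant as the data set optimised it on its own. The energies are the RGD1 data set's own, at B3LYP-D3/TZVP; the set assigned the saddle point to this reaction with a trained classifier and reports no path followed from it at a DFT level; bond orders and charges are ours, at B3LYP-D3(BJ)/def2-SVP on the data set's geometries. The calculation gives a 51.6 kcal/mol barrier in electronic energy at B3LYP-D3/TZVP in the gas phase (above the reactant as the data set optimised it on its own). Between the two sides it gives a reaction energy of 2.4 kcal/mol in electronic energy at B3LYP-D3/TZVP in the gas phase (between the molecules of the two sides, each as the data set optimised it on its own). For the way back it gives a reverse barrier of 49.3 kcal/mol in electronic energy at B3LYP-D3/TZVP in the gas phase (above the product as the data set optimised it on its own).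

Now we go through the guesses one by one. On the forming bond: the blind forecast of 1.95 Å for C6-O3 at the transition state came out 0.28 Å too long. On the breaking bond: the forecast of 2.05 Å for C2-C6 came out 0.02 Å too long, which counts as a hit. On the look of the saddle point: the blind forecast that the transition state would be central holds: the saddle point is central. On the height of the climb: the blind forecast of 38.0 kcal/mol for the barrier in electronic energy at B3LYP-D3/TZVP in the gas phase (above the reactant as the data set optimised it on its own) came out 13.6 kcal/mol too low.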